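No bond has to be broken as drawn in `CC[N+:8](=[CH2:6])[O-:5].C/[N:9]=[CH:4]/CC(F)F>>CC[N:8]1[CH2:6][C@H:4](CC(F)F)[N:9](C)[O:5]1`: the bonds to be made are the new bonds C6-C4 and O5-N9. The step drawn here, read from left to right, is a 1,3-dipolar cycloaddition of a nitrone to an imine. This way round is one of two ways in which these two partners could add; calculation alone does not settle which way such partners take in an experiment. The nitrone carries a formal positive charge on N8 and a formal negative charge on O5; N8 bears an ethyl group, a double bond to the methylene carbon C6 and a single bond to O5. In the imine, N9 bears a methyl group and a double bond to C4, and C4 bears one hydrogen and a two-carbon chain whose outer carbon holds two fluorine atoms and one hydrogen. C6-N8 drops to a single bond, and C4-N9 drops to a single bond. The product has no formal charges. Its five-membered ring runs N8, C6, C4, N9, O5, which places O5 between the two nitrogens. C4 is a stereocentre in the product, drawn as a single configuration. Every barrier here is an electronic energy at B3LYP-D3(BJ)/def2-SVP; each barrier stands above the separated molecules; a solvent model enters by single points alone, on the geometries optimised in the gas phase. The barrier of this step is 14.2 kcal/mol in the gas phase, 16.1 kcal/mol in a conductor-like polarizable continuum model of acetonitrile: the change of medium shifts the barrier by +1.9 kcal/mol. In the class as counted, 63 steps, eight of ten shifts lie from +2.4 kcal/mol to +4.8 kcal/mol, around a median of +3.7 kcal/mol; this step, itself not counted, lies below that span; this step carries the note above, and most steps with such a note were left out of such counts. As for a further step of this class, the class's rule gives that step's barrier in the conductor-like model of acetonitrile as the one in the gas phase plus 3.7 kcal/mol, the margin being 1.3 kcal/mol (so far does the span reach from its median); the margin tells how well the one medium's barrier can stand in for the other's, nothing on the continuum model's accuracy. This step's barrier by the rule is 14.2 kcal/mol plus 3.7 kcal/mol, which is 17.9 kcal/mol, beside 16.1 kcal/mol computed in the conductor-like model of acetonitrile; the two lie 1.8 kcal/mol apart, outside the margin; without the 3.7 kcal/mol of the rule the gap is 1.9 kcal/mol.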